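What sits on the reacting atoms of `C[C:3]1(C)[O:9][CH:7]=[C:5]1C1CCCC1>>C[C:3](C)=[C:5](C1CCCC1)[CH:7]=[O:9]`? C3 carries two methyl groups and a single bond to O9. C5 carries the cyclopentyl group and is joined to C3 by a single bond. C7 carries one hydrogen, stands next to O9, and shares a double bond with C5. The reactant as drawn holds a four-membered ring. As drawn, from left to right, this step is a four-electron ring opening of a 2H-oxete. O9-C3 breaks, C7-C5 drops to a single bond, C5-C3 rises to a double bond and O9-C7 rises to a double bond. The four-membered ring is gone in the product, and C7 has become the carbon of an aldehyde group.

How high is the saddle point between these two ends? And when somebody quotes a barrier for this step, what exactly is being quoted? A number means nothing until its terms are known. To fix them: the level is ωB97M-V/def2-TZVP//B3LYP-D3(BJ)/def2-SVP in the gas phase, the energies are given in electronic energy and a barrier is counted from the reactant at its lowest located minimum, unless something else is named. On those terms, the calculation finds a 30.2 kcal/mol barrier at ωB97M-V/def2-TZVP//B3LYP-D3(BJ)/def2-SVP in the gas phase, in electronic energy, above the reactant at its lowest located minimum.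

Is that the whole answer? What do the vibrations of the molecule do to that figure? With the zero-point energy counted, the step has a 28.2 kcal/mol barrier at ωB97M-V/def2-TZVP//B3LYP-D3(BJ)/def2-SVP in the gas phase, in electronic energy with zero-point energy, above the reactant at its lowest located minimum. A reader may ask for the enthalpy of activation instead. The enthalpy of activation is the difference in enthalpy between the saddle point and the reactant. For this ring opening, the computed value is a 28.4 kcal/mol barrier at ωB97M-V/def2-TZVP//B3LYP-D3(BJ)/def2-SVP in the gas phase, in enthalpy, above the reactant at its lowest located minimum.

And the free energy? The harmonic treatment gives a 27.7 kcal/mol barrier at ωB97M-V/def2-TZVP//B3LYP-D3(BJ)/def2-SVP in the gas phase, in free energy (harmonic, 1 atm), above the reactant at its lowest located minimum. Does the handling of the low modes matter? Treated after Grimme, they leave a 27.9 kcal/mol barrier at ωB97M-V/def2-TZVP//B3LYP-D3(BJ)/def2-SVP in the gas phase, in free energy (low modes after Grimme, 1 atm), above the reactant at its lowest located minimum. The standard state is the next thing to check. At the molar standard state, the harmonic treatment has a 27.7 kcal/mol barrier at ωB97M-V/def2-TZVP//B3LYP-D3(BJ)/def2-SVP in the gas phase, in free energy (harmonic, 1 M), above the reactant at its lowest located minimum, and the treatment after Grimme has a 27.9 kcal/mol barrier at ωB97M-V/def2-TZVP//B3LYP-D3(BJ)/def2-SVP in the gas phase, in free energy (low modes after Grimme, 1 M), above the reactant at its lowest located minimum.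

Where does the path lead once it is past the saddle point? The step has a reaction energy of -16.6 kcal/mol at ωB97M-V/def2-TZVP//B3LYP-D3(BJ)/def2-SVP in the gas phase, in electronic energy, between the minima at the two ends of the path. It also has a reaction energy of -21.0 kcal/mol at B3LYP-D3(BJ)/def2-SVP in the gas phase, in electronic energy, between the minima at the two ends of the path.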